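In the reactant `[N-:1]=[N+:5]=[CH:6][C:8](=O)[CH2:3]Cc1c(F)c(F)c(F)c(F)c1F`, the reacting atoms lie in a short stretch of the chain. The carbonyl carbon C8 bears the oxygen atom and has two carbon neighbours: the diazo carbon C6 on one side and the methylene carbon C3 on the other. C6 carries one hydrogen atom and is double-bonded to N5, which is double-bonded in turn to the terminal nitrogen N1; as drawn, N5 has a formal positive charge and N1 a formal negative charge. C3 carries two hydrogen atoms and is joined to an unlabelled methylene carbon, and that carbon is attached to a benzene ring with a fluorine atom on each of its five remaining positions. The reaction as drawn is `O=[C:8]([CH:6]=[N+:5]=[N-:1])[CH2:3]Cc1c(F)c(F)c(F)c(F)c1F>>[N:1]#[N:5].O=[C:8]=[CH:6][CH2:3]Cc1c(F)c(F)c(F)c(F)c1F`.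

The step drawn here, read from left to right, is a Wolff rearrangement.

Two bonds break and one forms. C6-N5 breaks, and N5 and N1 leave the molecule as free dinitrogen, `N#N`, in which these two atoms share a triple bond where the reactant has a double bond. C3-C8 breaks as well, which detaches C3 from the carbonyl carbon, and C3-C6 forms, which attaches C3 and its chain to the former diazo carbon. C8-C6 rises to a double bond. None of the bonds of the fluorinated ring changes, and the link from C3 to the unlabelled methylene carbon stays as drawn. The product `O=[C:8]=[CH:6][CH2:3]Cc1c(F)c(F)c(F)c(F)c1F` is a ketene: C8 now bears the oxygen atom and C6, with a double bond to each, and C6 bears C3 and its hydrogen atom.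

Both barriers count from the reactant at its lowest located minimum, at B3LYP-D3(BJ)/def2-SVP in the gas phase, with geometries and harmonic frequencies of that level; in this class one molecule passes through the saddle point. The energy that vibrations keep at absolute zero, the zero-point energy, differs between starting point and saddle point: that difference is added. This reaction's barrier: 44.7 kcal/mol in electronic energy, 40.7 kcal/mol with zero-point energy; the correction is -4.0 kcal/mol. In the 104 reactions counted for this class the median correction is -3.6 kcal/mol, four in five from -3.9 kcal/mol to -3.3 kcal/mol. Taking 3.6 kcal/mol off the electronic barrier of each of these reactions gave the one with zero-point energy to within 0.3 kcal/mol in at least four cases in five: the margin to keep. For this reaction the median correction gives 41.1 kcal/mol, the computed barrier 40.7 kcal/mol: a gap of 0.4 kcal/mol, outside the margin. B3LYP-D3(BJ)/def2-SVP puts this step's electronic barrier too high: on the same geometries ωB97M-V/def2-TZVP gives 34.6 kcal/mol.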